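`o1[cH:9][cH:1][cH:8][cH:3]1.O=C1C=C(Cl)C(=O)[CH:7]=[CH:5]1`

Six atoms carry every change in this step: C9, C1, C8 and C3 of the furan `o1[cH:9][cH:1][cH:8][cH:3]1`, and C5 and C7 of the chloroquinone `O=C1C=C(Cl)C(=O)[CH:7]=[CH:5]1`. At the saddle point these reacting atoms form a ring of six, and its shape is exo.

What do the drawn structures demand? C9-C5 forms and C3-C7 forms, which joins the two molecules at both ends of the four-carbon chain of the furan. C9-C1 drops to a single bond, and C8-C3 drops to a single bond. C1-C8 rises to a double bond. C5-C7 drops to a single bond. The chlorine stands on the other carbon-carbon double bond of the quinone, which is drawn unchanged in the product `O=C1C=C(Cl)C(=O)[C@H:7]2[C@H:3]3O[C@H:9]([CH:1]=[CH:8]3)[C@@H:5]12`, and the furan oxygen ends as a bridge between C3 and C9.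

From where is the climb counted, and in which kind of energy? The convention has to stand before any number: barriers are counted from the separated molecules; unless something else is named they are given in electronic energy, in the gas phase, at B3LYP-D3(BJ)/def2-SVP. The saddle point and the minima on both sides were optimised at B3LYP-D3(BJ)/def2-SVP; each other level is a single point on those structures.

How high is the saddle point at the level of the geometries? The calculation finds a barrier in electronic energy above the separated molecules at B3LYP-D3(BJ)/def2-SVP in the gas phase that comes to 12.5 kcal/mol. What does the product side give there? For the adduct the result is a -6.3 kcal/mol reaction energy in electronic energy between the separate, relaxed molecules of the two sides at B3LYP-D3(BJ)/def2-SVP in the gas phase.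

What comes out when the same method name is kept and the basis set is changed? Here the computed value is a barrier in electronic energy above the separated molecules at B3LYP-D3(BJ)/def2-TZVP//B3LYP-D3(BJ)/def2-SVP in the gas phase that comes to 16.2 kcal/mol. As for the shift, set against B3LYP-D3(BJ)/def2-SVP, B3LYP-D3(BJ)/def2-TZVP//B3LYP-D3(BJ)/def2-SVP raises the barrier, counted from the separated molecules, by 3.6 kcal/mol, both in electronic energy in the gas phase. The two sides of the reaction are then separated by a -2.1 kcal/mol reaction energy in electronic energy between the separate, relaxed molecules of the two sides at B3LYP-D3(BJ)/def2-TZVP//B3LYP-D3(BJ)/def2-SVP in the gas phase.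

What does the remaining level, with another method name and another basis set, make of the same structures? For the adduct it yields a -11.0 kcal/mol reaction energy in electronic energy between the separate, relaxed molecules of the two sides at M06-2X/6-311+G(d,p)//B3LYP-D3(BJ)/def2-SVP in the gas phase. For the climb it yields a barrier in electronic energy above the separated molecules at M06-2X/6-311+G(d,p)//B3LYP-D3(BJ)/def2-SVP in the gas phase that comes to 12.4 kcal/mol. How does that stand beside the level of the geometries? Set against B3LYP-D3(BJ)/def2-SVP, M06-2X/6-311+G(d,p)//B3LYP-D3(BJ)/def2-SVP moves the barrier, counted from the separated molecules, by 0.1 kcal/mol, which counts as about the same, both in electronic energy in the gas phase.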